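`COC(=O)c1ccc([C:3](=[O:2])[SiH3:5])cc1`

Si5-O2 has to be made and Si5-C3 has to be broken in `COC(=O)c1ccc([C:3](=[O:2])[SiH3:5])cc1>>COC(=O)c1ccc([C:3][O:2][SiH3:5])cc1`. As drawn, from left to right, this step is a 1,2-shift of silicon from carbon to oxygen in an acylsilane. On the left stands an acylsilane: a benzene ring with two groups para to each other, a methyl ester on one carbon and, on the opposite carbon, the acyl carbon C3. That carbon has three partners as drawn: the ring, O2 through a double bond, and Si5. The silicon is a plain silyl group, with three hydrogens on it and no carbon groups, and O2 has no other partner. On the right stands a siloxycarbene, a neutral molecule with no formal charges. Si5 is now bonded to O2, and that oxygen links it to C3. C3-O2 drops to a single bond. C3 ends up with two bonds, one to the ring and one to O2, and it carries neither hydrogen nor silicon. That leaves C3 as a divalent carbon, drawn with two of its four valences unused. By reaction energy is meant the difference between the reactant and the product, each at its lowest located minimum; all energies are electronic energies in the gas phase; one set of geometries, optimised at B3LYP-D3(BJ)/def2-SVP, serves both levels. At B3LYP-D3(BJ)/def2-SVP this step's reaction energy is 33.1 kcal/mol; at ωB97M-V/def2-TZVP it is 26.6 kcal/mol; the shift is -6.5 kcal/mol. Among the 105 steps counted for this class, shifts run from -6.9 kcal/mol to -6.3 kcal/mol in eight cases of ten, with a median of -6.6 kcal/mol; among those counted, this step lies inside that span. On a further step of the class, the reaction energy at ωB97M-V/def2-TZVP is estimated as the one at B3LYP-D3(BJ)/def2-SVP less 6.6 kcal/mol, allowing 0.3 kcal/mol (how far that span reaches from its median); the margin is on the shift between the two levels alone, not on how accurate either level is. On this step: 33.1 kcal/mol less 6.6 kcal/mol gives 26.5 kcal/mol; the value computed at ωB97M-V/def2-TZVP is 26.6 kcal/mol; the two values lie 0.1 kcal/mol apart, inside the margin.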